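In `C/[CH:9]=[CH:7]\[CH2:1][O:4]/[CH:2]=[CH:5]/c1ccc(C#N)cc1>>C[C@@H:9]([CH:7]=[CH2:1])[C@@H:5](c1ccc(C#N)cc1)[CH:2]=[O:4]`, C5-C9 forms and O4-C1 breaks. In the reactant, O4 links C1 to C2. C1 is a methylene carbon joined to C7; the double bond C7-C9 carries a methyl group on C9, and the double bond C5-C2 carries on C5 an aryl group with a cyano group in the para position. In the product, C5 and C9 are neighbours, and each of them bears one hydrogen. C2-O4 rises to a double bond, so C2 ends as the aldehyde carbon. C1-C7 rises to a double bond, which leaves a terminal vinyl group on C9. C5-C2 drops to a single bond, and C7-C9 drops to a single bond. The step drawn here, read from left to right, is a Claisen-type [3,3]-sigmatropic rearrangement of an allyl vinyl or allyl aryl ether, sulfide or amine. The saddle point and the minima on both sides were optimised at B3LYP-D3(BJ)/def2-SVP in gas phase. At the saddle point, the reacting atoms C1, O4, C2, C5, C9 and C7 form a ring of six atoms, in the shape of a boat. How high is the barrier to this reorganisation, what is the energy of the whole step, and how far do these numbers differ from one level to the next? Unless something else is named, an energy here is an electronic energy at B3LYP-D3(BJ)/def2-SVP in the gas phase and a barrier is counted from the reactant at its lowest located minimum. The optimised structures come with a 29.7 kcal/mol barrier in electronic energy above the reactant at its lowest located minimum at B3LYP-D3(BJ)/def2-SVP in the gas phase. For the whole step, the calculation arrives at a -9.7 kcal/mol reaction energy in electronic energy between the reactant and the product, each at its lowest located minimum at B3LYP-D3(BJ)/def2-SVP in the gas phase.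

The two further levels are single points on these optimised structures. Next in line is B3LYP/def2-SVP, which keeps the basis set of the geometry's own level. What does it give for the same two quantities? The saddle point here stands at a 33.3 kcal/mol barrier in electronic energy above the reactant at its lowest located minimum at B3LYP/def2-SVP//B3LYP-D3(BJ)/def2-SVP in the gas phase. The whole step comes out with a -6.5 kcal/mol reaction energy in electronic energy between the reactant and the product, each at its lowest located minimum at B3LYP/def2-SVP//B3LYP-D3(BJ)/def2-SVP in the gas phase. From B3LYP-D3(BJ)/def2-SVP to B3LYP/def2-SVP//B3LYP-D3(BJ)/def2-SVP the barrier, counted from the reactant at its lowest located minimum, rises by 3.6 kcal/mol; both barriers are in electronic energy in the gas phase. Then comes ωB97X-D/6-311+G(d,p), which has a different functional and a different basis set. How far from the first number does its barrier lie? This single point yields a 34.5 kcal/mol barrier in electronic energy above the reactant at its lowest located minimum at ωB97X-D/6-311+G(d,p)//B3LYP-D3(BJ)/def2-SVP in the gas phase. Beside it stands a -14.3 kcal/mol reaction energy in electronic energy between the reactant and the product, each at its lowest located minimum at ωB97X-D/6-311+G(d,p)//B3LYP-D3(BJ)/def2-SVP in the gas phase. From B3LYP-D3(BJ)/def2-SVP to ωB97X-D/6-311+G(d,p)//B3LYP-D3(BJ)/def2-SVP the barrier, counted from the reactant at its lowest located minimum, rises by 4.8 kcal/mol; both barriers are in electronic energy in the gas phase.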